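The bonds that form and break come first, and this drawing carries them: `[Au+:3]<-1(<-[P:5](c2ccccc2)(c2ccccc2)c2ccccc2)<-[C:4](#[C:2]1C)c1cc([N+](=O)[O-])cc(c1[NH2:1])N1C(=O)/C(SC1=S)=C/c1ccccc1>>[Au:3]([C:4]1c2cc([N+]([O-])=O)cc(c2[NH2+:1][C:2]=1C)N1C(=S)S/C(=C\c2ccccc2)C1=O)<-[P:5](c1ccccc1)(c1ccccc1)c1ccccc1`. As drawn, C2-N1 forms, and Au3-C2 breaks. The step is the attack of an ortho heteroatom on an aryl alkyne bound to gold. Arrows mark atoms through which ligands lend electrons to the metal, and neighbouring carbons with arrows are held side-on as one unit. The energies and geometries rest on the neural network potential OrbMol v2.

Read the metal next. The ligands on Au3 at the start include triphenylphosphine, and the other partner on Au3 is the alkyne C4-C2, with a methyl group on C2 and an aryl ring on C4. That aryl ring is the busy part of the molecule. The amine N1 sits on the ring carbon next to the one bearing C4. A nitro group sits on the same ring, and the ring carbon on the far side of the amine holds the nitrogen of a rhodanine ring with its benzylidene group. In the end drawing N1 carries C2, and N1, C2 and C4 join the aryl ring in an indole frame. Au3 sits on C4 with the phosphine still attached, and N1 keeps both its hydrogens and now carries the positive charge.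

The drawing leaves some things open. How near does N1 stand to C2 at the top of the climb? Does Au3 let go of C2 early, and how does it settle on C4? How far does the alkyne open? What does the step cost, and what does it pay back?

Take the attacking pair first. At the saddle point C2-N1 is 2.34 Å, in the product form 1.51 Å. The gold comes next. At the saddle point Au3-C2 comes to 2.80 Å; it is 2.30 Å in the reactant form and 3.11 Å in the product form. Au3-C4 passes from 2.28 Å in the reactant form to 2.11 Å in the transition state and to 2.06 Å in the product form. The alkyne itself follows. C4-C2 is 1.23 Å in the reactant form, 1.25 Å at the saddle point and 1.34 Å in the product form. The angles place the gold. The angle Au3-C4-C2 reads 110° in the transition structure, against 75° in the reactant form and 131° in the product form. The angle P5-Au3-C4 moves from 169° in the transition state to 172° in the product form.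

Now the energies. The whole holds one positive charge in all, and no counterion was included. OrbMol v2 imitates ωB97M-V/def2-TZVPD; a small network trained at this level on similar steps corrected the electronic energies. Zero-point energy is left out of the electronic energies. Values are gas-phase electronic energy, measured from the starting form. The step takes a climb of 13.8 kcal/mol to the saddle point. The barrier comes from one initial conformer. The step ends 8.3 kcal/mol below its start. The product form faces a return barrier of 22.1 kcal/mol. Just this step of the cycle was calculated.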